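`c1coc(/[CH:8]=[CH:9]/[CH2:1][O:3][C:6]#[N:4])c1`

N4-C8 must be made and O3-C1 must be broken in `c1coc(/[CH:8]=[CH:9]/[CH2:1][O:3][C:6]#[N:4])c1>>c1coc([C@H:8]([N:4]=[C:6]=[O:3])[CH:9]=[CH2:1])c1`: what happens at the reacting atoms of this step, and how is its barrier corrected?

The step drawn here, read from left to right, is a [3,3]-sigmatropic rearrangement of an allylic cyanate or thiocyanate to an isocyanate or isothiocyanate.

The reactant is an allylic cyanate. A furan ring stands on C8, at the ring carbon next to the ring oxygen, and C8 also bears one hydrogen. C8 is joined to C9 by a double bond. C9 bears one hydrogen and is joined by a single bond to the methylene carbon C1. C1 bears O3, and O3 carries the cyano group, in which C6 is triple-bonded to N4.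

The new bond N4-C8 joins the nitrogen end of the cyano group to the carbon that bears the furan ring, and O3-C1 breaks. In the same step C9-C8 drops to a single bond, C1-C9 rises to a double bond, C6-O3 rises to a double bond, and N4-C6 drops from a triple to a double bond. At the saddle point the reacting atoms C1, C9, C8, N4, C6 and O3 form a ring of six atoms.

In the product, C8 is a stereocentre as drawn: it bears the furan ring, one hydrogen, a vinyl group and the isocyanate nitrogen N4.

Harmonic frequencies, geometries and energies all come from B3LYP-D3(BJ)/def2-SVP, gas phase; both barriers are heights above the reactant at its lowest located minimum; throughout this class one molecule passes through the saddle point.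

The zero-point energy is the vibrational energy left at absolute zero; the saddle point's share less the starting point's is added to the electronic barrier.

This step's barrier goes from 12.1 kcal/mol in electronic energy to 10.8 kcal/mol with zero-point energy: by -1.3 kcal/mol.

With 395 of the class's steps counted the median correction is -0.8 kcal/mol; four in five range from -1.4 kcal/mol to -0.2 kcal/mol; the step told here lies inside that range.

Taking 0.8 kcal/mol off the electronic barrier of each of these steps gave the one with zero-point energy to within 0.6 kcal/mol in at least four cases in five: the margin to keep.

On this step the rule predicts 11.3 kcal/mol, the calculation finds 10.8 kcal/mol, 0.5 kcal/mol away, inside the margin.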